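In `[CH:4]#[CH:8].Clc1ccccc1[S:9][OH:5]>>Clc1ccccc1[S@@:9]([CH:8]=[CH2:4])=[O:5]` you have to make two bonds, C4-H5 and C8-S9, and break one, O5-H5. As drawn, from left to right, this step is a syn addition of a sulfenic acid to an alkyne over five centres, giving the vinyl sulfoxide. What do you have on the left? Two molecules. The alkyne `[CH:4]#[CH:8]` has C4 and C8 joined by a triple bond, and its two ends are identical as drawn, each with one hydrogen. The sulfenic acid `[OH:5][S:9]c1ccccc1Cl` has its hydrogen H5 on O5. Its sulfur, S9, bears a benzene ring with a chlorine on the ring carbon next to the one bound to S9. And on the right? One molecule, the vinyl sulfoxide `[CH2:4]=[CH:8][S@@:9](=[O:5])c1ccccc1Cl`. What has become of the alkyne? C8 is now the vinyl carbon bound to S9, and C4 is the methylene end, with the former H5 beside the hydrogen it already had. The bond between these two carbons is drawn double on this side. What about the oxygen? O5 now has no hydrogen, and its bond to sulfur, drawn single on the left, is drawn double on the right. And S9? In the product it is a stereocentre, drawn with one defined configuration. Each reaction energy is the difference between the separate, relaxed molecules of the two sides: what the product side has, less what the reactant side has; energies, geometries and harmonic frequencies alike come from B3LYP-D3(BJ)/def2-SVP, gas phase; in this class two molecules become one; free energies are for ideal gases at 298.15 K, each species at 1 atm. This step's reaction energy is -26.7 kcal/mol in electronic energy and -13.4 kcal/mol in free energy: a correction of +13.3 kcal/mol. +11.2 kcal/mol is the entropy term by itself: two freely moving molecules have become one, which trades translation and rotation for vibration; the remaining +2.1 kcal/mol of the correction comes from zero-point energy and thermal enthalpy. Whatever the class, over 22,021 computed steps in which two molecules become one, the largest with 28 non-hydrogen atoms, the correction has a median of +18.1 kcal/mol, and four in five lie between +16.1 kcal/mol and +19.7 kcal/mol; without a class to go by, the estimate is the electronic reaction energy plus 18.1 kcal/mol, give or take 2.0 kcal/mol. That margin comes from the classes counted, most of them cycloadditions, and does not hold for every class: many steps that join two molecules add only about 15 kcal/mol. In this class by itself 289 steps are counted: a median correction of +15.2 kcal/mol, with four in five from +14.0 kcal/mol to +16.5 kcal/mol; this step lies under that range. For a further step of the class: add 15.2 kcal/mol to its electronic reaction energy to obtain the one in free energy; margin 1.3 kcal/mol, that range's farthest reach from its median; both margins are on the correction between the two kinds of energy, neither on the level's own error. Here the rule by the count of molecules yields -8.6 kcal/mol and the calculation -13.4 kcal/mol: a gap of 4.8 kcal/mol, outside that rule's margin of 2.0 kcal/mol. By the class's median, -26.7 kcal/mol plus 15.2 kcal/mol, the estimate for this step is -11.5 kcal/mol: a gap of 1.9 kcal/mol to the computed -13.4 kcal/mol, outside the class's margin of 1.3 kcal/mol; on this step the class's rule is the closer of the two.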